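The ring of atoms in which the bonds change has six members at the saddle point of this step: `Br[C:6](=[CH2:1])[CH:3]=[O:2].C/[CH:8]=[CH:9]/Sc1ccccc1>>C[C@@H:8]1[CH2:1][C:6](Br)=[CH:3][O:2][C@H:9]1Sc1ccccc1`. Around that ring at the saddle point run C1, C6, C3, O2, C9 and C8. The drawn structures name the new bonds, C1-C8 and O2-C9. On the way to the product, C6-C3 rises to a double bond, while C1-C6, C3-O2 and C8-C9 each drop to a single bond. The bromine stays on C6, the methyl group on C8 and the phenylthio group on C9. The saddle point discussed here is the exo one.

As drawn, from left to right, this step is a hetero-Diels-Alder reaction of a heterodiene with an alkene. The donor group on the alkene points away from the heterodiene's two inner atoms, and the group on the alkene's other carbon sits under them.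

The saddle point and the minima on both sides were optimised at B3LYP-D3(BJ)/def2-SVP, and every other level named below is a single point on those geometries. Two questions are open for this case. How high is the barrier at each level? And how far does each single point stand from the level of the optimisation?

As for the conventions, the level is B3LYP-D3(BJ)/def2-SVP in the gas phase, the energies are given in electronic energy and a barrier is counted from the separated molecules, unless something else is named. The level of the optimisation itself gives a 6.6 kcal/mol barrier in electronic energy above the separated molecules at B3LYP-D3(BJ)/def2-SVP in the gas phase. The single points begin with an 18.3 kcal/mol barrier in electronic energy above the separated molecules at B3LYP/6-31G(d)//B3LYP-D3(BJ)/def2-SVP in the gas phase. Next comes an 8.2 kcal/mol barrier in electronic energy above the separated molecules at PBE0-D3(BJ)/def2-TZVP//B3LYP-D3(BJ)/def2-SVP in the gas phase. The remaining single point gives a 14.7 kcal/mol barrier in electronic energy above the separated molecules at M06-2X/def2-TZVP//B3LYP-D3(BJ)/def2-SVP in the gas phase.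

Now the reaction energies, taken in the same order of levels. The optimisation level gives a -33.2 kcal/mol reaction energy in electronic energy between the separate, relaxed molecules of the two sides at B3LYP-D3(BJ)/def2-SVP in the gas phase. The single points begin with a -23.1 kcal/mol reaction energy in electronic energy between the separate, relaxed molecules of the two sides at B3LYP/6-31G(d)//B3LYP-D3(BJ)/def2-SVP in the gas phase. Next comes a -34.7 kcal/mol reaction energy in electronic energy between the separate, relaxed molecules of the two sides at PBE0-D3(BJ)/def2-TZVP//B3LYP-D3(BJ)/def2-SVP in the gas phase. The remaining single point gives a -32.3 kcal/mol reaction energy in electronic energy between the separate, relaxed molecules of the two sides at M06-2X/def2-TZVP//B3LYP-D3(BJ)/def2-SVP in the gas phase.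

Each barrier from a single point can now be set against the barrier from the level of the optimisation, and the comparison concerns this one saddle point alone. From B3LYP-D3(BJ)/def2-SVP to B3LYP/6-31G(d)//B3LYP-D3(BJ)/def2-SVP the barrier, counted from the separated molecules, rises by 11.7 kcal/mol; both barriers are in electronic energy in the gas phase. Next, from B3LYP-D3(BJ)/def2-SVP to PBE0-D3(BJ)/def2-TZVP//B3LYP-D3(BJ)/def2-SVP the barrier, counted from the separated molecules, rises by 1.6 kcal/mol; both barriers are in electronic energy in the gas phase. And from B3LYP-D3(BJ)/def2-SVP to M06-2X/def2-TZVP//B3LYP-D3(BJ)/def2-SVP the barrier, counted from the separated molecules, rises by 8.1 kcal/mol; both barriers are in electronic energy in the gas phase.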